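Which bonds change when this alkyne meets this sulfenic acid, and what margin do I keep on a further step of its class?

Start with the groups on the reacting atoms, as the drawing has them: `COc1ccc([C:4]#[CH:6])cc1.C[S:2][OH:3]>>COc1ccc(/[CH:4]=[CH:6]/[S@:2](C)=[O:3])cc1`. The step drawn here, read from left to right, is a syn addition of a sulfenic acid to an alkyne over five centres, giving the vinyl sulfoxide.

On the left stand two molecules. The alkyne carries an aryl ring on C4, with a methoxy group para to that carbon, and a hydrogen on its terminal carbon, C6. In the sulfenic acid, S2 carries a methyl group and O3, and O3 carries H3. On the right stands one molecule, the vinyl sulfoxide. C6-S2 is a new bond and C4-H3 is a new bond, while O3-H3 is gone: H3 passes from O3 to C4. C4-C6, a triple bond in the alkyne, is a double bond in the product. C4 now bears the aryl ring and the former H3, and C6 bears S2 and its own hydrogen. S2 holds the methyl group, C6 and a doubly bonded O3, and it is drawn as a stereocentre. Across C4-C6 the aryl ring and S2 are drawn trans.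

The energies are electronic, in the gas phase; both levels are run on one set of geometries, from B3LYP-D3(BJ)/def2-SVP; a reaction energy is the difference between the separate, relaxed molecules of the two sides. From B3LYP/def2-SVP to B3LYP-D3(BJ)/def2-SVP this step's reaction energy goes from -20.8 kcal/mol to -26.6 kcal/mol; that is a shift of -5.8 kcal/mol. Among the 289 steps counted for this class, the median shift is -7.2 kcal/mol, with eight of ten between -9.7 kcal/mol and -5.6 kcal/mol; among those counted, this step lies inside that span. For a further step in this class, take 7.2 kcal/mol off its reaction energy at B3LYP/def2-SVP to estimate the one at B3LYP-D3(BJ)/def2-SVP, give or take 2.5 kcal/mol (how far the span above reaches from its median); it is the shift's spread that the margin measures: how near either level comes to the true value is another matter. Worked on this step, -20.8 kcal/mol less 7.2 kcal/mol makes -28.0 kcal/mol, where B3LYP-D3(BJ)/def2-SVP gives -26.6 kcal/mol; 1.4 kcal/mol apart, inside the margin.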